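Next to the reacting atoms, as drawn, stand a thiophene ring in one molecule and a cyano-bearing benzene ring in the other: `c1cc([CH:3]=[CH2:5])cs1.N#Cc1cccc([C:4](=[O:8])[O:1][OH:7])c1>>c1cc([C@H:3]2[CH2:5][O:7]2)cs1.N#Cc1cccc([C:4]([OH:8])=[O:1])c1`. The step drawn here, read from left to right, is an epoxidation of an alkene by a peracid (the Prilezhaev reaction).

What is each molecule? The alkene `[CH2:5]=[CH:3]c1ccsc1` is a vinyl group on a thiophene, a five-membered ring with one sulfur atom. The vinyl group sits on a ring carbon one atom away from the ring carbon bonded to sulfur. Its double bond is C3-C5: C3 bears the thiophene ring and one hydrogen, and C5 is a methylene end with two hydrogens. The peracid `N#Cc1cccc([C:4](=[O:8])[O:1][OH:7])c1` is a benzene ring with a cyano group and a peroxy acid group, with one ring carbon lying between the two. In the peroxy acid group, C4 bears the benzene ring, a double bond to O8 and a single bond to O1. O1 is bonded to O7, and O7 carries H7.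

Which bonds change? Three bonds form and two break. O7 is the atom handed over to the alkene: O7-O1 breaks, O7-H7 breaks, C5-O7 forms and C3-O7 forms. C3-C5 drops to a single bond. On the acid side, H7-O8 forms, C4-O8 drops to a single bond and O1-C4 rises to a double bond.

What is new in the products? A three-membered ring of C3, C5 and O7 now stands on the thiophene. The other product is a carboxylic acid: C4 bears O1 as its carbonyl oxygen and O8 as its hydroxyl oxygen, which holds H7.

Gas phase, electronic energies, barriers from the separated molecules; the geometries come from B3LYP-D3(BJ)/def2-SVP. At B3LYP-D3(BJ)/def2-SVP this step's barrier is 9.1 kcal/mol, at B3LYP-D3(BJ)/def2-TZVP 9.8 kcal/mol: a move by +0.7 kcal/mol. Over 149 steps of the class, computed alike, that change has a median of +1.9 kcal/mol; its middle eight tenths run from +0.8 kcal/mol to +3.1 kcal/mol: this step lies under the lower end of that span. In eight of ten or more of these steps the class's median, added to the barrier at B3LYP-D3(BJ)/def2-SVP, gave the barrier at B3LYP-D3(BJ)/def2-TZVP to within 1.2 kcal/mol: on a next step of the class computed alike allow for that much. For this step too the sum came within the allowance: 11.0 kcal/mol, 1.2 kcal/mol from its barrier at B3LYP-D3(BJ)/def2-TZVP.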